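Look at what sits on and next to the reacting atoms in this drawing: `c1ccc(-c2cc[n:4][c:2]([N:3]=[N+:6]=[N-:5])c2)nc1>>c1ccc(-c2cc[n:4]3[n:5][n:6][n:3][c:2]3c2)nc1`. The step drawn here, read from left to right, is an azide-tetrazole ring closure.

What sits at C2? On the left, C2 carries the azide group, a chain of three nitrogens: N3 is bonded to C2, N6 stands in the middle with a formal plus charge, and N5 is the end atom with a formal minus charge. C2 belongs to a six-membered pyridine ring, and one of its ring neighbours is N4, the ring nitrogen, which carries no substituent. What is C2's other ring neighbour? It is a carbon with one hydrogen, and the next ring atom along carries a second pyridine ring, joined through the carbon beside that ring's nitrogen.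

And on the right? You are looking at an isomer of the left-hand molecule, now with no formal charges in the drawing. Which bond is new? N4-N5 forms, so the end of the azide chain is tied to the ring nitrogen. Which bond is gone? As drawn, none breaks. Now count the new ring: N4, N5, N6, N3 and C2 make five atoms, four nitrogens and one carbon. This five-membered ring shares C2 and N4 with the six-membered ring, and N4 is bonded to three ring atoms. C2-N3, a single bond on the left, gains double-bond character on the right.

Both levels are run on one set of geometries, from B3LYP-D3(BJ)/def2-SVP; each reaction energy is taken between the reactant and the product, each at its lowest located minimum; the comparison is of electronic energies in the gas phase. For this step the calculation gives a reaction energy of 0.4 kcal/mol at B3LYP-D3(BJ)/def2-SVP and of -5.1 kcal/mol at ωB97M-V/def2-TZVP; that is a shift of -5.5 kcal/mol; the reaction energy's sign turns between the two levels. In this class, with 401 steps counted, the median shift is -5.7 kcal/mol and eight of ten fall between -6.2 kcal/mol and -5.1 kcal/mol; this step, one of those counted, lies inside that span. For a further step of this class, the reaction energy at ωB97M-V/def2-TZVP is estimated as the one at B3LYP-D3(BJ)/def2-SVP less 5.7 kcal/mol, usually to within 0.6 kcal/mol, that span's farthest reach from its median; the margin tells how well the one level can stand in for the other in this class, not how accurate either is. Worked on this step, 0.4 kcal/mol less 5.7 kcal/mol makes -5.3 kcal/mol; the value computed at ωB97M-V/def2-TZVP is -5.1 kcal/mol; 0.2 kcal/mol apart, inside the margin.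

How often such an estimate holds was counted on some computed cases of the class; for further cases it may hold less often.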